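I start with the bonds in `FC(F)(F)[C:4]#[CH:9].N#CCO[BH:5]OCC#N>>N#CCO[B:5](OCC#N)/[CH:9]=[CH:4]/C(F)(F)F`. C9-B5 forms. C4-H5 forms. B5-H5 breaks. Boron ends up on C9, and H5 ends up on C4. The trifluoromethyl group stays on C4. Boron keeps both of its oxygen substituents.

The step drawn here, read from left to right, is a hydroboration of an alkyne by a free monomeric borane, boron and hydrogen adding to one side over four centres.

I have three questions now. How high is the saddle point? In which kind of energy do I quote it? From which zero do I count it?

I commit to one reference: the level is ωB97M-V/def2-TZVP//B3LYP-D3(BJ)/def2-SVP in the gas phase, the energies are given in electronic energy and a barrier is counted from the separated molecules, unless something else is named. On that footing the saddle point lies at a barrier of 28.0 kcal/mol above the separated molecules, in electronic energy at ωB97M-V/def2-TZVP//B3LYP-D3(BJ)/def2-SVP in the gas phase.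

Now I walk through the kinds of energy, one rung at a time. With zero-point energy in, I get a barrier of 28.0 kcal/mol above the separated molecules, in electronic energy with zero-point energy at ωB97M-V/def2-TZVP//B3LYP-D3(BJ)/def2-SVP in the gas phase.

Enthalpy is my next rung. The enthalpy of activation is the difference in enthalpy between the saddle point and the starting molecules, the heat taken up in reaching the saddle point at constant pressure. For this step I write down a barrier of 27.6 kcal/mol above the separated molecules, in enthalpy at ωB97M-V/def2-TZVP//B3LYP-D3(BJ)/def2-SVP in the gas phase.

I move on to free energy. Its harmonic form comes out as a barrier of 40.1 kcal/mol above the separated molecules, in free energy (harmonic, 1 atm) at ωB97M-V/def2-TZVP//B3LYP-D3(BJ)/def2-SVP in the gas phase. Then I change the treatment of the low modes, and I hold a barrier of 41.1 kcal/mol above the separated molecules, in free energy (low modes after Grimme, 1 atm) at ωB97M-V/def2-TZVP//B3LYP-D3(BJ)/def2-SVP in the gas phase.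

The standard state is the final switch on this ladder. I flip it for the harmonic form and note a barrier of 38.2 kcal/mol above the separated molecules, in free energy (harmonic, 1 M) at ωB97M-V/def2-TZVP//B3LYP-D3(BJ)/def2-SVP in the gas phase. I flip it for the Grimme form and note a barrier of 39.2 kcal/mol above the separated molecules, in free energy (low modes after Grimme, 1 M) at ωB97M-V/def2-TZVP//B3LYP-D3(BJ)/def2-SVP in the gas phase.

That finishes the kinds of energy. Now I turn to the zero. Two partners can be counted from far apart, or from the complex that they form. Counting from that complex, I get a barrier of 34.0 kcal/mol above the complex of the two partners, in electronic energy at ωB97M-V/def2-TZVP//B3LYP-D3(BJ)/def2-SVP in the gas phase. The Grimme free energy on the same zero stands at a barrier of 34.5 kcal/mol above the complex of the two partners, in free energy (low modes after Grimme, 1 M) at ωB97M-V/def2-TZVP//B3LYP-D3(BJ)/def2-SVP in the gas phase.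

I still want the gap between the two zeros. Counted from the complex of the two partners the barrier in electronic energy at B3LYP-D3(BJ)/def2-SVP in the gas phase is 8.7 kcal/mol higher than counted from the separated molecules. Keep basis-set superposition in mind: with a double-zeta basis, partners that sit close use each other's basis functions, so the complex and the saddle point both come out a few kcal/mol too low relative to the separated molecules.

My final question is where the step leads. The step has a -50.2 kcal/mol reaction energy between the minima at the two ends of the path, in electronic energy at B3LYP-D3(BJ)/def2-SVP in the gas phase. The path has a -49.2 kcal/mol reaction energy between the minima at the two ends of the path, in electronic energy at ωB97M-V/def2-TZVP//B3LYP-D3(BJ)/def2-SVP in the gas phase.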